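`CO[C:4]1=[C:7](COC(C)=O)[CH2:8][N:5]=[N:2][CH2:3]1>>CO[C:4]([C:7](COC(C)=O)=[CH2:8])=[CH2:3].[N:5]#[N:2]`

`CO[C:4]1=[C:7](Cl)[CH2:8][N:5]=[N:2][CH2:3]1>>CO[C:4]([C:7](Cl)=[CH2:8])=[CH2:3].[N:5]#[N:2]`

One class holds both reactions shown: taken from left to right as drawn, either one is a retro-Diels-Alder loss of dinitrogen from a 3,6-dihydropyridazine to a diene.

One swap between the two structures: the acetoxymethyl member carries an acetoxymethyl group on C7, the chloro member a chlorine atom. Left-hand side, each member: one molecule, a six-membered ring running C3, N2, N5, C8, C7, C4. Right-hand side, each member: two molecules, dinitrogen and an open-chain diene. Same bond changes for both members. Two ring bonds are gone on the right: C8-N5 breaks and C3-N2 breaks. C8-C7 rises to a double bond, and C4-C3 rises to a double bond. N2-N5, double on the left, is triple on the right. C7-C4 drops to a single bond.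

Now the position of the swapped group, the same on each side: it stands on C7. C7 is an end of both C8-C7 and C7-C4, which puts the group on an atom whose bonds change. In the chloro member the chlorine is bonded directly to C7. In the acetoxymethyl member a methylene carbon is bonded to C7, and the group's ester oxygen and acetyl part stand further off.

Neither the level nor the medium changes: each number is a reaction energy at B3LYP-D3(BJ)/def2-SVP in the gas phase; neither kind of energy has structures of its own: structures and harmonic frequencies are those of B3LYP-D3(BJ)/def2-SVP; for both members the reaction energy is taken between the separate, relaxed molecules of the two sides, right-hand side less left-hand side; a difference of 1.0 kcal/mol or less is too close to call; above that, the lower reaction energy is the more negative or less positive one; a molecule's zero-point-corrected energy takes in, beside the electronic energy, the energy that its harmonic vibrations keep at absolute zero.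

In electronic energy, -32.5 kcal/mol is computed as the reaction energy of the acetoxymethyl member, -35.5 kcal/mol as that of the chloro member; the two differ by 3.0 kcal/mol, with the chloro member the lower.

In the zero-point-corrected energy the reaction energy of the acetoxymethyl member is -36.2 kcal/mol and that of the chloro member -39.5 kcal/mol; the two differ by 3.3 kcal/mol, with the chloro member the lower.

Run the chloro member's reaction forwards and the acetoxymethyl member's backwards, on paper: the energy of that exchange is the chloro member's reaction energy less the acetoxymethyl member's.

Between electronic energy and the zero-point-corrected energy the shifts in reaction energy are -3.7 kcal/mol for the acetoxymethyl member, -4.0 kcal/mol for the chloro member; with its sign, the difference is -3.0 kcal/mol before and -3.3 kcal/mol after the change, 0.3 kcal/mol apart.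

For 315 counted pairs from 253 reactions of the class, 0.2 kcal/mol is the median size of a difference's change, 4.0 kcal/mol that of a reaction energy's shift; in eight pairs out of ten the change is 0.4 kcal/mol or less; of 240 pairs with a lower member in electronic energy, that member is still the lower in the zero-point-corrected energy in 230, the other one in none, and the call is too close in 10; this pair was itself counted for the class.

For one more pair from the class, estimate the difference in the zero-point-corrected energy by the one in electronic energy; eight times out of ten the two lie within 0.4 kcal/mol; the lower member stays the lower in 230 of 240 pairs that can be ranked; a difference changes by 0.2 kcal/mol in the median, a reaction energy on its own shifts by 4.0 kcal/mol: at least twice as much; what is measured is the change of the kind of energy, not the error of the harmonic treatment.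

In this pair the difference changes by 0.3 kcal/mol, within the rule's 0.4 kcal/mol; the ranking is the same both times: the chloro member lies lower in electronic energy and in the zero-point-corrected energy.

How often such an estimate holds was counted on some computed cases of the class; for further cases it may hold less often.

On the same geometries the more reliable ωB97M-V/def2-TZVP gives electronic reaction energies of -38.6 kcal/mol for the acetoxymethyl member and -41.5 kcal/mol for the chloro member.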